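`C=CC[N:3]=[N+:2]=[N-:5].C[C:4](C1CCC1)=[CH2:9]`

We have two new bonds to make on this board, N3-C4 and N5-C9, and we start from the reaction as drawn, `C=CC[N:3]=[N+:2]=[N-:5].C[C:4](C1CCC1)=[CH2:9]>>C=CC[N:3]1[N:2]=[N:5][CH2:9][C@:4]1(C)C1CCC1`. The step drawn here, read from left to right, is a 1,3-dipolar cycloaddition of an azide to an alkene.

Let us read the left-hand side slowly. The azide `C=CC[N:3]=[N+:2]=[N-:5]` is a chain of three nitrogens, N3, N2 and N5, with formal charges on N2 and N5. N3 is the nitrogen that carries the allyl arm, and N5 is the bare terminal nitrogen. The alkene `[CH2:9]=[C:4](C)C1CCC1` has its double bond between C4 and C9. C4 bears a methyl group and a cyclobutyl ring, and C9 is a methylene end with two hydrogens. So N3 is bonded to the substituted carbon on the right, and N5 to the methylene end.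

No bond breaks outright in this drawing. Instead, N3-N2 drops to a single bond and C4-C9 drops to a single bond. N2-N5 is drawn double on both sides. Reading round the new ring of the product `C=CC[N:3]1[N:2]=[N:5][CH2:9][C@:4]1(C)C1CCC1`, we meet N3, N2, N5, C9 and C4 in turn. The carbon-carbon double bond of the allyl arm is drawn unchanged on the right, and the methyl group and the cyclobutyl ring stay on C4, which is now a drawn stereocentre.

Let us fix our terms. The level is B3LYP-D3(BJ)/def2-SVP in the gas phase, the energies are given in electronic energy and a barrier is counted from the complex of the two partners, unless something else is named. Bond orders are Wiberg bond orders in the IAO basis.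

The two pairs of atoms to watch are N3 with C4 and N5 with C9. At 3% of the stretch of the path in which the bonds change, the electronic energy at B3LYP-D3(BJ)/def2-SVP in the gas phase is 11.5 kcal/mol above the complex of the two partners, with N3-C4 at 2.51 Å (bond order 0.05), N5-C9 at 2.63 Å (0.06).

Where does the transition state lie? The transition state is reached at 43% of the stretch of the path in which the bonds change. How far have the bond changes come there? Judged by how far the bond changes have come at the transition state, 34% on average (under 40% early, over 60% late), the transition state is early; the per cent of the stretch says where it lies on the way, which is another measure. How high is that saddle point? The calculation gives a 19.5 kcal/mol barrier in electronic energy above the complex of the two partners at B3LYP-D3(BJ)/def2-SVP in the gas phase. Beside it stands a 25.1 kcal/mol barrier in electronic energy above the complex of the two partners at ωB97M-V/def2-TZVP//B3LYP-D3(BJ)/def2-SVP in the gas phase. The path runs in one stage.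

Now we return to N3-C4 and N5-C9 once more. At 50% of the stretch of the path in which the bonds change, the electronic energy at B3LYP-D3(BJ)/def2-SVP in the gas phase is 19.1 kcal/mol above the complex of the two partners, with N3-C4 at 2.15 Å (bond order 0.34), N5-C9 at 2.03 Å (0.47). The path goes on beyond the point at 50% of that stretch: the energy there is still 40.6 kcal/mol above the minimum at the product end of the path. The calculation arrives at a reaction energy that comes to -21.5 kcal/mol in electronic energy between the minima at the two ends of the path at B3LYP-D3(BJ)/def2-SVP in the gas phase.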